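I start with the bonds in `CCO[CH:4]=[C:5](C)C.C[C:2](=[O:6])[O:8][OH:9]>>CCO[C@@H:4]1[C:5](C)(C)[O:9]1.C[C:2]([OH:6])=[O:8]`: C4-O9, C5-O9 and H9-O6 form, and O9-H9 and O9-O8 break. As drawn, from left to right, this step is an epoxidation of an alkene by a peracid (the Prilezhaev reaction). I read the two sides atom by atom. O9 is the end oxygen of the peroxide chain, and it carries H9. On the right O9 is bonded to both C4 and C5, so a three-membered ring with one oxygen has closed. C4 bears the ethoxy group, and C5 bears two methyl groups. C4-C5 drops to a single bond. The former H9 now stands on O6, the oxygen that began as the carbonyl oxygen. C2-O6 drops to a single bond. O8-C2 rises to a double bond. The acid on the right keeps O6 and O8 on C2.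

That settles the bonds. The energy is still open. The saddle point and the minima on both sides were optimised at B3LYP-D3(BJ)/def2-SVP. Every other level I use is a single point on those same geometries. How high is the barrier? What does each other level do to that number? And what becomes of the reaction energy? Here the level is B3LYP-D3(BJ)/def2-SVP in the gas phase, energies are told in electronic energy and a barrier is measured from the separated molecules, save where something else is named.

I want the shifts in hand before any barrier, so I take them one level at a time. For the opening entry, with B3LYP-D3(BJ)/def2-SVP as the reference, B3LYP/6-31G(d)//B3LYP-D3(BJ)/def2-SVP gives a barrier, counted from the separated molecules, that is 4.2 kcal/mol higher, in electronic energy in the gas phase. My second entry keeps the dispersion term in its name, and with B3LYP-D3(BJ)/def2-SVP as the reference, B3LYP-D3(BJ)/def2-TZVP//B3LYP-D3(BJ)/def2-SVP gives a barrier, counted from the separated molecules, that is 2.1 kcal/mol higher, in electronic energy in the gas phase. A third level comes next, and with B3LYP-D3(BJ)/def2-SVP as the reference, PBE0-D3(BJ)/def2-TZVP//B3LYP-D3(BJ)/def2-SVP gives a barrier, counted from the separated molecules, that is 6.3 kcal/mol higher, in electronic energy in the gas phase. For the fourth entry, with B3LYP-D3(BJ)/def2-SVP as the reference, M06-2X/6-311+G(d,p)//B3LYP-D3(BJ)/def2-SVP gives a barrier, counted from the separated molecules, that is 13.3 kcal/mol higher, in electronic energy in the gas phase. The fifth closes the list: with B3LYP-D3(BJ)/def2-SVP as the reference, M06-2X/def2-TZVP//B3LYP-D3(BJ)/def2-SVP gives a barrier, counted from the separated molecules, that is 16.0 kcal/mol higher, in electronic energy in the gas phase.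

Now the barriers themselves, in the same order. The geometry's own level comes out with a barrier of 3.7 kcal/mol at B3LYP-D3(BJ)/def2-SVP in the gas phase, in electronic energy, above the separated molecules. The opening entry gives me a barrier of 7.9 kcal/mol at B3LYP/6-31G(d)//B3LYP-D3(BJ)/def2-SVP in the gas phase, in electronic energy, above the separated molecules. I write down a barrier of 5.8 kcal/mol at B3LYP-D3(BJ)/def2-TZVP//B3LYP-D3(BJ)/def2-SVP in the gas phase, in electronic energy, above the separated molecules for the second. The third entry stands at a barrier of 10.0 kcal/mol at PBE0-D3(BJ)/def2-TZVP//B3LYP-D3(BJ)/def2-SVP in the gas phase, in electronic energy, above the separated molecules. For the fourth I note a barrier of 17.0 kcal/mol at M06-2X/6-311+G(d,p)//B3LYP-D3(BJ)/def2-SVP in the gas phase, in electronic energy, above the separated molecules. The last entry carries a barrier of 19.7 kcal/mol at M06-2X/def2-TZVP//B3LYP-D3(BJ)/def2-SVP in the gas phase, in electronic energy, above the separated molecules.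

Now the other end of the step: the three-membered ring and the acid, set against the two starting molecules. I keep the same order of levels. The geometry's own level yields a reaction energy of -54.0 kcal/mol at B3LYP-D3(BJ)/def2-SVP in the gas phase, in electronic energy, between the separate, relaxed molecules of the two sides. The opening entry gives a reaction energy of -51.6 kcal/mol at B3LYP/6-31G(d)//B3LYP-D3(BJ)/def2-SVP in the gas phase, in electronic energy, between the separate, relaxed molecules of the two sides. For the second I write a reaction energy of -50.8 kcal/mol at B3LYP-D3(BJ)/def2-TZVP//B3LYP-D3(BJ)/def2-SVP in the gas phase, in electronic energy, between the separate, relaxed molecules of the two sides. The third entry stands at a reaction energy of -55.6 kcal/mol at PBE0-D3(BJ)/def2-TZVP//B3LYP-D3(BJ)/def2-SVP in the gas phase, in electronic energy, between the separate, relaxed molecules of the two sides. The fourth carries a reaction energy of -61.0 kcal/mol at M06-2X/6-311+G(d,p)//B3LYP-D3(BJ)/def2-SVP in the gas phase, in electronic energy, between the separate, relaxed molecules of the two sides. I close with a reaction energy of -58.7 kcal/mol at M06-2X/def2-TZVP//B3LYP-D3(BJ)/def2-SVP in the gas phase, in electronic energy, between the separate, relaxed molecules of the two sides. Outside that comparison, ωB97M-V/def2-TZVP, which benchmarks usually find more accurate, gives this step a barrier of 15.8 kcal/mol on the same geometries. ωB97M-V/def2-TZVP also gives this step a reaction energy of -56.4 kcal/mol, though there it is not clearly the better level.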